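What can be read off the drawings alone? The enol `O[CH:1]=[CH2:3]` is the same in both reactions. Its partner is `NN[CH:6]=O` in the hydrazinyl member and `[H]/N=C\[CH:6]=O` in the iminomethyl (cis) member. In each, C6 carries a carbonyl oxygen, the hydrogen H6 and the one group that is varied. That group sits directly on an atom that takes part in two of the changing bonds. C3-C6 forms, C1-H6 forms, C6-H6 breaks, and C1-C3 drops to a single bond. The reacting atoms make a ring of four atoms at the transition state, and the product is one molecule, `NNC(=O)CCO` or `[H]/N=C\C(=O)CCO`.

What would one make of the change without any number? The forecaster reasoned that the barrier would depend chiefly on how readily C6 accepts the new bond from C3. The forecaster argued that a nitrogen directly on C6 would feed its lone pair into the carbonyl group and should make C6 a poorer target. It reasoned that this stabilisation of the reactant would be given up at the transition state. The forecaster pictured the imine carbon as a conjugated group that would draw density away from the carbonyl group. The forecaster expected the iminomethyl (cis) member to have the lower barrier, with a gap that it guessed as well.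

Before any energy, the convention has to be known: what follows is electronic energy at B3LYP-D3/TZVP in the gas phase wherever nothing else is named, with each barrier counted from the separate reactants, each as the data set optimised it on its own. The energies are the RGD1 data set's own, at B3LYP-D3/TZVP; the set assigned each saddle point to its reaction with a trained classifier and reports no path followed from any of them at a DFT level; bond orders and charges are ours, at B3LYP-D3(BJ)/def2-SVP on the data set's geometries. On which member has which barrier: the blind forecast that the iminomethyl (cis) member would have the lower barrier holds: the barrier in electronic energy at B3LYP-D3/TZVP in the gas phase (above the separate reactants, each as the data set optimised it on its own) for the iminomethyl (cis) member, 41.8 kcal/mol, is lower than that for the hydrazinyl member, 64.2 kcal/mol. As to the size of the difference, the blind forecast of 6.0 kcal/mol for the gap by which the iminomethyl (cis) member would lie below the other, both barriers taken in electronic energy at B3LYP-D3/TZVP in the gas phase (above the separate reactants, each as the data set optimised it on its own), came out 16.4 kcal/mol too small. Set member against member, the barrier in electronic energy at B3LYP-D3/TZVP in the gas phase (above the separate reactants, each as the data set optimised it on its own) of the iminomethyl (cis) member lies 22.4 kcal/mol below that of the hydrazinyl member.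

Where does each step come out in energy? Here the reaction energy in electronic energy at B3LYP-D3/TZVP in the gas phase (between the molecules of the two sides, each as the data set optimised it on its own) for the hydrazinyl member, -27.0 kcal/mol, is higher than that for the iminomethyl (cis) member, -28.2 kcal/mol.

What has to be known next is the picture at each saddle point, and for that a definition is needed: by bond order is meant the Wiberg bond order in the IAO basis, at B3LYP-D3(BJ)/def2-SVP on the data set's geometries. The varied group stands on C6. The bond to ask about at once is C3-C6. In length, C3-C6 at the transition state of the hydrazinyl member, 1.63 Å, is shorter than that bond at the transition state of the iminomethyl (cis) member, 1.67 Å. In bond order, the share of its change in bond order that C3-C6 has made at the transition state of the iminomethyl (cis) member, 75%, is smaller than that at the transition state of the hydrazinyl member, 82%. The other bond at C6 is C6-H6, and for it the share of its change in bond order that C6-H6 has made at the transition state of the hydrazinyl member, 27%, is smaller than that at the transition state of the iminomethyl (cis) member, 33%. How do the bonds stand against one another within each member? For the one, C3-C6 is further along than C6-H6 at the transition state of the hydrazinyl member, and at the transition state of the hydrazinyl member, C3-C6 is further along than C1-H6. For the other, at the transition state of the iminomethyl (cis) member, C6-H6 is less advanced than C3-C6, and C3-C6 is further along than C1-H6 at the transition state of the iminomethyl (cis) member. On the position of the saddle point, the transition state is central in both members. What remains of the four-atom ring? For the rest, the two members are about the same in the C1-H6 distance, the C6-H6 distance and the share of its change in bond order that C1-H6 has made, all at the transition state.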